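We begin with the groups on the reacting atoms in `CN(C)C(=O)[CH:8]=[N+:4]=[N-:2].COCC[C:6]#[CH:3]>>COCC[C:6]1=[CH:3][C@@H:8](C(=O)N(C)C)[N:4]=[N:2]1`. C8 carries one hydrogen and the dimethylamide group, and it is double-bonded to N4. N4 bears a formal positive charge and is double-bonded to the terminal N2, which bears a formal negative charge. On the other partner, C3 is the terminal carbon and carries one hydrogen. C6 carries a chain of two methylene units that ends in a methoxy group.

As drawn, from left to right, this step is a 1,3-dipolar cycloaddition of a diazo compound to an alkyne.

Two bonds form, C8-C3 and N2-C6, and in the product a ring of five atoms closes through C6, C3, C8, N4 and N2. C8-N4 drops to a single bond, and C3-C6, drawn triple on the left, is drawn double on the right.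

We have one saddle point here, in which the reacting atoms form a ring of five atoms. It was optimised at B3LYP-D3(BJ)/def2-SVP, along with the minima on both sides, and every other level we use is a single point on those geometries. How high is the barrier at each level, and how far does the number differ from one level to the next? And what is the reaction energy at each?

The level is B3LYP-D3(BJ)/def2-SVP in the gas phase, the energies are given in electronic energy and a barrier is counted from the separated molecules, unless something else is named.

We start with the level that shares its functional with the geometry's own level and carries another basis set. In the calculation, set against B3LYP-D3(BJ)/def2-SVP, B3LYP-D3(BJ)/def2-TZVP//B3LYP-D3(BJ)/def2-SVP raises the barrier, counted from the separated molecules, by 4.8 kcal/mol; both barriers are in electronic energy in the gas phase. Next we take a level with another functional. In this single point, set against B3LYP-D3(BJ)/def2-SVP, ωB97X-D/6-311+G(d,p)//B3LYP-D3(BJ)/def2-SVP raises the barrier, counted from the separated molecules, by 7.0 kcal/mol; both barriers are in electronic energy in the gas phase. The last level keeps that second functional and carries the basis set of the first single point. In this last single point, set against B3LYP-D3(BJ)/def2-SVP, ωB97X-D/def2-TZVP//B3LYP-D3(BJ)/def2-SVP raises the barrier, counted from the separated molecules, by 9.1 kcal/mol; both barriers are in electronic energy in the gas phase.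

Now the barriers themselves, in the same order. As computed, with the saddle point and the minima on both sides kept as optimised at B3LYP-D3(BJ)/def2-SVP, the barrier in electronic energy above the separated molecules in the gas phase comes to 14.1 kcal/mol at B3LYP-D3(BJ)/def2-SVP, 18.9 kcal/mol at B3LYP-D3(BJ)/def2-TZVP, 21.1 kcal/mol at ωB97X-D/6-311+G(d,p) and 23.2 kcal/mol at ωB97X-D/def2-TZVP.

Now the reaction energies, again in that order. The geometry's own level gives a -50.7 kcal/mol reaction energy between the separate, relaxed molecules of the two sides, in electronic energy at B3LYP-D3(BJ)/def2-SVP in the gas phase. The first single point gives a -43.7 kcal/mol reaction energy between the separate, relaxed molecules of the two sides, in electronic energy at B3LYP-D3(BJ)/def2-TZVP//B3LYP-D3(BJ)/def2-SVP in the gas phase. The second gives a -51.6 kcal/mol reaction energy between the separate, relaxed molecules of the two sides, in electronic energy at ωB97X-D/6-311+G(d,p)//B3LYP-D3(BJ)/def2-SVP in the gas phase. The third gives a -49.5 kcal/mol reaction energy between the separate, relaxed molecules of the two sides, in electronic energy at ωB97X-D/def2-TZVP//B3LYP-D3(BJ)/def2-SVP in the gas phase.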